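Which bonds have to be made here? Read them off the labels in `[CH2:9]=[S+:8][O-:1].CO/[CH:7]=[CH:2]/C=O>>CO[C@@H:7]1[O:1][S:8][CH2:9][C@H:2]1C=O`: C9-C2 and O1-C7. As drawn, from left to right, this step is a 1,3-dipolar cycloaddition of a sulfine (a thiocarbonyl oxide) to an alkene.

What are the two molecules? The sulfine, `[CH2:9]=[S+:8][O-:1]`, is a chain of three heavy atoms: C9 is a methylene end, doubly bonded to S8, and S8 carries O1 by a single bond. As drawn, S8 has a formal positive charge and O1 a formal negative charge. The alkene, `CO/[CH:7]=[CH:2]/C=O`, has a different group on each carbon of its double bond. C7 bears a methoxy group and one hydrogen, while C2 bears a formyl group and one hydrogen, and the two groups stand trans across the double bond as drawn.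

Which atom meets which? The methylene carbon C9 bonds to C2, the carbon with the formyl group, and the oxygen O1 bonds to C7, the carbon with the methoxy group. C9-S8 drops to a single bond, and C2-C7 drops to a single bond. Does anything come apart? No: S8 stays bonded to both C9 and O1, and C2 stays bonded to C7. The methoxy and formyl groups are drawn unchanged on both sides.

What is new in `CO[C@@H:7]1[O:1][S:8][CH2:9][C@H:2]1C=O`? It has a five-membered ring of C7, O1, S8, C9 and C2, three of these atoms from the sulfine and two from the alkene. The formal charges on S8 and O1 are gone. C7 now bears O1 beside its methoxy group, and C2 bears C9 beside its formyl group.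

Counted from the separated molecules: electronic energies, gas phase, geometries from B3LYP-D3(BJ)/def2-SVP throughout. +9.1 kcal/mol: by so much this step's barrier moves from B3LYP-D3(BJ)/def2-SVP, 4.2 kcal/mol, to B3LYP-D3(BJ)/def2-TZVP, 13.3 kcal/mol. In its class, 423 steps computed alike, the same change comes to +9.3 kcal/mol in the median and to between +7.8 kcal/mol and +11.0 kcal/mol in eight of ten: this step lies inside that span. The barrier at B3LYP-D3(BJ)/def2-SVP with the class's median added came within 1.7 kcal/mol of the barrier at B3LYP-D3(BJ)/def2-TZVP in eight of ten or more of these steps: allow for as much on a next step of the class. On this step itself 4.2 kcal/mol with the median added gives 13.5 kcal/mol, 0.2 kcal/mol from the 13.3 kcal/mol at B3LYP-D3(BJ)/def2-TZVP: within that allowance.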